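A benzene ring bearing chlorine, a pyrrolidine ring and a cyclopentane ring make up the molecule `c1cc(Cl)cc(c1)C[NH:5][C:8]([C@@H:1]1[CH2:4]C[CH2:10][N:3]1[C:6]([CH2:2]C1CCCC1)=[O:7])=[O:9]`. A methylene group joins the benzene ring to an amide nitrogen that carries H5. That nitrogen is bonded to C8, which bears O9 and is attached to C1 of the pyrrolidine ring. The ring nitrogen N3 is bonded to C1, C10 and C6, and the ring runs on from C1 through C4 and an unlabelled methylene group to C10. C6 bears O7 and is attached to C2, and C2 links this amide to the cyclopentane ring.

The step is a rotation about the carbon-nitrogen bond in a tertiary amide. The turning bond is C6-N3. C6 holds O7 and C2, while N3 holds C1 and C10, both members of the pyrrolidine ring. C1 also carries the other amide, which places H5 and O7 on separate amide groups attached to adjacent ring atoms. Both geometries and energies come from OrbMol v2 (a neural network potential).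

The drawing leaves several questions open. Which ring atom stands beside O7 before and after the turn? What path do the groups on N3 take around O7? How does N3 respond, and what becomes of C6-N3 itself? Does the contact between H5 and O7 survive? Do the neighbouring bonds stay still? How much energy does the passage cost, and does the end lie level with the start?

At the start C1 stands on the side of O7, and at the end C10 does. At the transition state both groups on N3 lean toward O7, one on each face of the carbonyl plane. The dihedral angle O7-C6-N3-C10 reads 52° in the transition structure, against about 175° at the start and about 0° at the end. The dihedral angle O7-C6-N3-C1 moves from about 10° through -64° at the transition state to about 175°. The angle sum at N3 goes from 359° at the start to about 330° at the saddle point and to 360° at the end. C6-N3 is 1.35 Å at the start, 1.44 Å at the saddle and 1.36 Å at the end. C6-O7 passes from 1.23 Å at the start to 1.21 Å in the transition state and to 1.22 Å at the end. The potential mimics ωB97M-V with def2-TZVPD.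

The contact H5···O7 runs from 2.0 Å at the start to 2.9 Å at the saddle and to 5.8 Å at the end. The group joined through C8-C1 turns as well. The dihedral angle O9-C8-C1-C4 is about 0° at the start, 30° in the transition structure and about 85° at the end. C6-C2 turns as well on the way. C6-C2 is 1.51 Å at the start, 1.50 Å in the transition state and 1.52 Å at the end.

The energies complete the walk. Counting starts at the starting form, in gas-phase electronic energy, save where noted. The path crosses a saddle point 20.3 kcal/mol above the start in electronic energy. The second minimum sits 6.1 kcal/mol above the first in electronic energy. That leaves 14.2 kcal/mol in electronic energy for the reverse step. The same passage carries a barrier of 19.6 kcal/mol in free energy at 298 K, low modes after Grimme. The path started from a single initial conformer. In free energy at 298 K the end lies at 5.3 kcal/mol against the start. Just one of the two paths over the top was followed.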